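`F[C:5](/[CH:10]=[CH:8]\[CH:11]=[CH:3]/[CH:9]=[CH2:2])=[CH2:1]`

One new bond has to be made, C2-C1, between the two methylene ends of the chain in `F[C:5](/[CH:10]=[CH:8]\[CH:11]=[CH:3]/[CH:9]=[CH2:2])=[CH2:1]>>F/[C:5]1=[CH:10]/[CH:8]=[CH:11]\[CH:3]=[CH:9]/[CH2:2][CH2:1]1`. No bond breaks as drawn. C5-C1, C2-C9, C3-C11 and C8-C10 each drop to a single bond. C9-C3, C11-C8 and C10-C5 each rise to a double bond. The fluorine stays on C5, and the open chain becomes an eight-membered ring.

As drawn, from left to right, this step is an 8 pi electrocyclic ring closure of an octatetraene.

The barrier is counted from the lowest conformer of the tetraene; the reactant end of the computed path is a coiled form of the chain that lies above that conformer, so a height counted from that end is smaller and is not the barrier of the reaction.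

For anyone planning around this step, the practical questions are plain. How high is the pass between chain and ring? When somebody quotes the barrier, which kind of energy do they mean, and from which starting point do they count? How far does the number move with those choices?

Energies are given in electronic energy at ωB97M-V/def2-TZVP//B3LYP-D3(BJ)/def2-SVP in the gas phase and a barrier is counted from the reactant at its lowest located minimum, unless something else is named.

On that footing, the chain has to cross a barrier that comes to 15.4 kcal/mol above the reactant at its lowest located minimum, in electronic energy at ωB97M-V/def2-TZVP//B3LYP-D3(BJ)/def2-SVP in the gas phase. That bare electronic figure is the first rung of the ladder.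

Zero-point energy is the vibrational energy that a molecule keeps even at absolute zero. With that term included, the calculation arrives at a barrier that comes to 15.8 kcal/mol above the reactant at its lowest located minimum, in electronic energy with zero-point energy at ωB97M-V/def2-TZVP//B3LYP-D3(BJ)/def2-SVP in the gas phase. Going from electronic energy to electronic energy with zero-point energy at B3LYP-D3(BJ)/def2-SVP in the gas phase moves the barrier, counted from the reactant at its lowest located minimum, by 0.4 kcal/mol: the two values count as about the same.

Enthalpy is the next rung, and here the step shows a barrier that comes to 14.8 kcal/mol above the reactant at its lowest located minimum, in enthalpy at ωB97M-V/def2-TZVP//B3LYP-D3(BJ)/def2-SVP in the gas phase. Going from electronic energy to enthalpy at B3LYP-D3(BJ)/def2-SVP in the gas phase moves the barrier, counted from the reactant at its lowest located minimum, by 0.6 kcal/mol: the two values count as about the same.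

Free energy is the figure a synthetic chemist tends to ask for, and the step has a barrier that comes to 17.5 kcal/mol above the reactant at its lowest located minimum, in free energy (harmonic, 1 atm) at ωB97M-V/def2-TZVP//B3LYP-D3(BJ)/def2-SVP in the gas phase. Going from electronic energy to free energy (harmonic, 1 atm) at B3LYP-D3(BJ)/def2-SVP in the gas phase raises the barrier, counted from the reactant at its lowest located minimum, by 2.1 kcal/mol.

A separate treatment of the low modes gives a barrier that comes to 16.9 kcal/mol above the reactant at its lowest located minimum, in free energy (low modes after Grimme, 1 atm) at ωB97M-V/def2-TZVP//B3LYP-D3(BJ)/def2-SVP in the gas phase. Going from electronic energy to free energy (low modes after Grimme, 1 atm) at B3LYP-D3(BJ)/def2-SVP in the gas phase raises the barrier, counted from the reactant at its lowest located minimum, by 1.5 kcal/mol.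

The standard state is the last choice on this ladder. Harmonic free energy on the new footing comes out as a barrier that comes to 17.5 kcal/mol above the reactant at its lowest located minimum, in free energy (harmonic, 1 M) at ωB97M-V/def2-TZVP//B3LYP-D3(BJ)/def2-SVP in the gas phase. The low-mode treatment on that footing comes out as a barrier that comes to 16.9 kcal/mol above the reactant at its lowest located minimum, in free energy (low modes after Grimme, 1 M) at ωB97M-V/def2-TZVP//B3LYP-D3(BJ)/def2-SVP in the gas phase.

Now the starting point of the count. Every height so far begins at the lowest conformer of the tetraene. The first minimum of the path itself serves as a second starting point, and from there the same saddle point stands at a barrier that comes to 5.9 kcal/mol above the minimum at the reactant end of the path, in electronic energy at ωB97M-V/def2-TZVP//B3LYP-D3(BJ)/def2-SVP in the gas phase.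

Where does the step lead? It ends at the ring `F/C1=C/C=C\C=C/CC1`.

The step shows a reaction energy of -23.7 kcal/mol between the minima at the two ends of the path, in electronic energy at B3LYP-D3(BJ)/def2-SVP in the gas phase.

The step has a reaction energy of -26.2 kcal/mol between the minima at the two ends of the path, in electronic energy at ωB97M-V/def2-TZVP//B3LYP-D3(BJ)/def2-SVP in the gas phase.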